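Let us put the step on the board: `CC(C)[C:7]1([C:4](C)=O)[CH:1]=[CH:8][CH:9]=[CH:3]1>>CC(C)[C:7]1=[CH:3][CH:9]=[CH:8][C@@H:1]1[C:4](C)=O`. The forecaster judged the acetyl group an exceptionally good migrant the moment it saw this drawing. The step drawn here, read from left to right, is a [1,5]-sigmatropic shift of an acyl group around a cyclopentadiene ring.

We read the drawing slowly. The acetyl carbon C4 sits on the saturated ring carbon C7, and C7 also carries the isopropyl group. The C4-C7 bond breaks, and C4 forms a new bond to the neighbouring ring carbon C1. C7-C3 and C8-C9 rise to double bonds, while C1-C8 and C9-C3 drop to single bonds. C7 thus joins the new diene, and C1 ends up as the saturated carbon, bearing the acetyl group and one hydrogen.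

The forecaster reasoned that the carbonyl carbon could lend its vacant orbital to the ring during the shift. The forecaster pictured C4 bridging C1 and C7 in a three-centre arrangement. The forecaster argued that an alkyl group could offer no such help. The forecaster concluded that the barrier should stay beneath that of a methyl or isopropyl shift. The forecaster judged the step to be close to thermoneutral, and it concluded that the transition state should be central. C4 would be passing between two adjacent ring carbons of nearly equal character. The two partial bonds should therefore have similar lengths, and both should be fairly long. The forecaster expected C4-C1 to be marginally longer than C4-C7.

We turn to the calculation and begin with the geometry of the saddle point, which carries a single imaginary frequency of 522i cm-1. C4-C1 makes up 54% of the stretching of the two forming and breaking bonds in the imaginary mode, and C4-C7 makes up 46% of the stretching of the two forming and breaking bonds in the imaginary mode.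

Take the bond that breaks. The optimised structures have C4-C7 measuring 1.55 Å at the reactant end of the path and C4-C7 measuring 1.97 Å at the transition state. The forecast of 2.15 Å for C4-C7 is 0.18 Å longer than the calculated value.

Now the bond that forms. The calculation has C4-C1 measuring 1.54 Å at the product end of the path and C4-C1 measuring 1.95 Å at the transition state. The forecast of 2.22 Å for C4-C1 is 0.27 Å longer than the calculated value. C4-C1 at the transition state, 1.95 Å, and C4-C7, 1.97 Å, are about the same.

How far has each bond come at the saddle point? We need one convention for that: bond orders are Wiberg bond orders in the IAO basis and charges are IAO charges, at B3LYP-D3(BJ)/def2-SVP. The two bonds to C4 show a bond order of 0.40 for C4-C1 at the transition state and a bond order of 0.39 for C4-C7. The two ring bonds that become double show a bond order of 1.33 for C7-C3 and a bond order of 1.42 for C8-C9. The two ring bonds that become single show a bond order of 1.36 for C1-C8 and a bond order of 1.44 for C9-C3. C4-C1 has covered 42% of the way to its product bond order, and C4-C7 has covered 59% of the way to its product bond order. On average the two forming and breaking bonds stand at 50% of their change in bond order. The same structure has a synchronicity of 0.83 at the transition state. The blind forecast that the transition state would be central holds: the transition state is central. Along the path the bonds change in one stage.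

That leaves the energy, and we fix its terms before writing any down: energies are given in electronic energy at ωB97M-V/def2-TZVP//B3LYP-D3(BJ)/def2-SVP in the gas phase and a barrier is counted from the minimum at the reactant end of the path, unless something else is named. Across the whole step the calculation finds a -1.2 kcal/mol reaction energy at ωB97M-V/def2-TZVP//B3LYP-D3(BJ)/def2-SVP in the gas phase, in electronic energy, between the minima at the two ends of the path. And the climb to the saddle point? The barrier in electronic energy above the minimum at the reactant end of the path in the gas phase, always with the saddle point and the minima on both sides as optimised at B3LYP-D3(BJ)/def2-SVP, comes to 22.3 kcal/mol at B3LYP-D3(BJ)/def2-SVP, 21.4 kcal/mol at PBE0-D3(BJ)/def2-SVP, 21.5 kcal/mol at PBE0-D3(BJ)/def2-TZVP, 24.7 kcal/mol at ωB97X-D/def2-SVP and 25.7 kcal/mol at ωB97M-V/def2-TZVP. The blind forecast of 22.0 kcal/mol for the barrier in electronic energy above the minimum at the reactant end of the path at ωB97M-V/def2-TZVP//B3LYP-D3(BJ)/def2-SVP in the gas phase lies 3.7 kcal/mol under the calculated value.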